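The question is which bonds change in `C[C@H](c1c(F)c(F)c(F)c(F)c1F)[CH:6]=[O+:9][BH3-:4]>>C[C@H](c1c(F)c(F)c(F)c(F)c1F)[CH2:6][O:9][BH2:4]`, what stands at the reacting atoms, and how high the barrier of this step comes out in two kinds of calculation.

H4-C6 has to be made and B4-H4 has to be broken. The step drawn here, read from left to right, is a hydride shift from boron to carbon in the Lewis adduct of a borane and a carbonyl compound. The structure on the left is a single molecule, the adduct itself. Its boron atom, B4, is bonded to O9 and to three hydrogens, and H4 is one of those three. B4 carries a formal negative charge and O9 a formal positive charge. O9 is joined to C6 by a double bond. C6 bears one hydrogen of its own and a carbon stereocentre. That stereocentre carries a methyl group, a hydrogen and a six-membered aromatic ring. The ring is attached through one of its carbons, and each of its other five carbons bears a fluorine atom. The stereocentre, the methyl group and the fluorinated ring are drawn alike on both sides of the arrow, and none of their atoms is among the reacting atoms.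

In this step H4 passes from B4 to C6, and C6-O9 drops to a single bond. B4-O9 is drawn as a single bond on both sides. The product, `[BH2:4][O:9][CH2:6][C@H](C)c1c(F)c(F)c(F)c(F)c1F`, is a neutral molecule in which both formal charges are gone: C6 now bears the former H4 beside its own hydrogen, O9 bears single bonds to C6 and B4, and B4 bears two hydrogens and O9.

Both barriers are electronic energies in the gas phase, counted from the reactant at its lowest located minimum, on geometries from B3LYP-D3(BJ)/def2-SVP. At B3LYP-D3(BJ)/def2-SVP this step's barrier is 14.8 kcal/mol, at ωB97M-V/def2-TZVP 13.7 kcal/mol: a move by -1.1 kcal/mol. Eight of ten of the 30 steps of its class computed alike show a move between -2.8 kcal/mol and -0.9 kcal/mol, with a median of -1.6 kcal/mol: this step lies inside that span. Add the class's median to a barrier at B3LYP-D3(BJ)/def2-SVP: in eight of ten or more of these steps the sum lay within 1.2 kcal/mol of the barrier at ωB97M-V/def2-TZVP; on a next step of the class allow for as much. For this step too the sum came within the allowance: 13.2 kcal/mol, 0.5 kcal/mol from its barrier at ωB97M-V/def2-TZVP.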